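`C[C@@H:8](c1ncco1)[OH:4].CC(C)[CH:1]=[O:3]`

C8 of the alcohol `C[C@H:8]([OH:4])c1ncco1` carries four different substituents: a methyl group, a hydroxyl group made up of O4 and H4, the hydrogen H8 and an oxazole ring. The ring is bound to C8 through its carbon between the ring nitrogen and the ring oxygen. The oxazole ring has five atoms: three carbons, one nitrogen and one oxygen. As drawn, C8 is a stereocentre. C1 of the aldehyde `CC(C)[CH:1]=[O:3]` carries a hydrogen and an isopropyl group, and it is doubly bonded to O3. The isopropyl group is joined to C1 through its branching carbon, which bears two methyl groups. C8 is thus bonded to two carbons, one oxygen and one hydrogen, whereas C1 is bonded to one carbon, one oxygen and one hydrogen. The reaction as drawn is `C[C@@H:8](c1ncco1)[OH:4].CC(C)[CH:1]=[O:3]>>C[C:8](c1ncco1)=[O:4].CC(C)[CH2:1][OH:3]`. As drawn, from left to right, this step is an uncatalysed transfer of two hydrogens from an alcohol to a carbonyl group.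

Two bonds form and two break. H8-C8 breaks and H8-C1 forms, so H8 ends on the carbon of the former aldehyde group. O4-H4 breaks and H4-O3 forms, so H4 ends on the oxygen of that group. Two further bonds change between the same heavy atoms: C8-O4 rises to a double bond, and C1-O3 drops to a single bond. No carbon-carbon bond forms or breaks, and the atoms of the oxazole ring are absent from the list of changing bonds. One product is the ketone `C[C:8](=[O:4])c1ncco1`. Its carbonyl carbon C8 keeps the methyl group and the oxazole ring and is doubly bonded to O4, so the stereocentre of the alcohol is gone. The other product is the primary alcohol `CC(C)[CH2:1][OH:3]`. Its carbon C1 keeps the isopropyl group and its original hydrogen, gains H8 and is singly bonded to O3, which now carries the former H4. The step therefore turns a secondary alcohol and an aldehyde into a ketone and a primary alcohol.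

A bond's progress is the share made of its change in Wiberg bond order from end to end of the path; the energies, electronic, in the gas phase, at B3LYP-D3(BJ)/def2-SVP, count from the complex of the two partners. This step's barrier is 28.9 kcal/mol and its reaction energy -2.5 kcal/mol. The saddle point has H8-C1 at 1.33 Å (bond order 0.47), H4-O3 at 1.23 Å (bond order 0.40), H8-C8 at 1.36 Å (bond order 0.44) and O4-H4 at 1.16 Å (bond order 0.47). 47%: so far, on the mean, the four forming and breaking bonds have come at the saddle point; over 93 steps of the class, computed alike, the median is 51%, and the middle eight tenths run from 48% to 53%: this step lies at the lower edge of that span, within a point of its end. Cut in two at their median reaction energy, +5.8 kcal/mol, these steps part so: the less uphill half has its saddle points at a median of 50%, the other half at 52%: in this class the bonds have come less far at the saddle points of the less uphill steps; this step is of the less uphill half. Its class beside two others computed alike, in the order of their median reaction energies; each gives that median and the median of how far the bonds have come at the saddle points: a 1,3-dipolar cycloaddition of a nitrile oxide to a nitrile, 59 steps: -52.5 kcal/mol, 21%; an uncatalysed four-centre hydrosilylation of an imine, 44 steps: -28.9 kcal/mol, 46%; this step's class, 93 steps: +5.8 kcal/mol, 51%. In this step's class the bonds have come within 3 points of the class's median in eight of ten or more of the steps: so much to allow for on a next step of the class; less far the less uphill that next step is.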